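Which bonds change in the step `C[C:1](=O)[NH:6][CH2:7]N>>[H]/[N:6]=[CH:7]\N.C[CH:1]=O`, and what margin belongs on the barrier of a further step like it?

At the saddle point the reacting atoms C1, N6, C7 and H7 form a ring of four atoms. This step is classed by the bonds that change in it: a carbon-hydrogen bond forms, a carbon-hydrogen bond breaks, a carbon-nitrogen bond breaks and a carbon-nitrogen single bond becomes a double bond; the other members are steps that start from one molecule, taken from two public data sets and computed anew, that share this pattern. The sorting looks at the changing bonds and at which of them share an atom, at nothing beyond in the molecule; the members hold up to 10 non-hydrogen atoms.

The reactant, `C[C:1](=O)[NH:6][CH2:7]N`, is a neutral amide. C1 is its carbonyl carbon: it bears a methyl group and the carbonyl oxygen, and it is bonded to N6. N6 bears one hydrogen and links C1 to C7. C7 bears two hydrogens, one of them H7, and an amino group with two hydrogens of its own. In the reactant C1 and C7 are both bonded to N6 and H7 stands on C7, so N6 and C7 separate C1 from H7. In the step C7-H7 breaks and C1-H7 forms. N6-C1 breaks as well, and this parts the molecule in two. C7-N6 rises to a double bond. Two neutral molecules result. One is acetaldehyde, `C[CH:1]=O`, in which C1 now bears the former H7 in place of N6. The other is `[H]/[N:6]=[CH:7]\N`, in which N6 bears one hydrogen and C7 now bears one hydrogen and the amino group.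

B3LYP-D3(BJ)/def2-SVP, gas phase, for energies, geometries and harmonic frequencies alike; in this class one molecule passes through the saddle point, and both barriers count from the minimum at the reactant end of the path. The energy that vibrations keep at absolute zero, the zero-point energy, differs between starting point and saddle point: that difference is added to the electronic barrier. -3.4 kcal/mol: that is the correction of this step, whose barrier is 66.9 kcal/mol in electronic energy and 63.5 kcal/mol with zero-point energy. 83 steps of the class are counted: their median correction is -4.1 kcal/mol, and four of five run from -5.1 kcal/mol to -3.6 kcal/mol; this step's correction lies over that range. An estimate for a further step of the class: its electronic barrier with 4.1 kcal/mol taken off, give or take 1.0 kcal/mol; at least four counted steps in five bear that out. On this step the rule predicts 62.8 kcal/mol, the calculation finds 63.5 kcal/mol, 0.7 kcal/mol away, inside the margin; the margin is the greater distance from the median to an end of the range, so a step past the end nearer the median may still fall inside it.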